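What sits on and next to the reacting atoms can be read from the step as drawn: `CC[C:5](=[O:6])/[CH:9]=[C:8](/C)[O:7][C:4](=O)c1cccc(F)c1>>CC/[C:5]([O:6][C:4](=O)c1cccc(F)c1)=[CH:9]/[C:8](C)=[O:7]`. C5 carries an ethyl group and the doubly bonded O6, so it is a ketone carbon. C8 carries a methyl group and the singly bonded O7. Between these two carbons stands C9, which bears one hydrogen and is doubly bonded to C8 and singly bonded to C5. O7 is bonded to C4, and C4 is an acyl carbon: it has its own carbonyl oxygen and a benzene ring attached directly. That ring bears a fluorine atom at a meta position, two ring bonds from the ring carbon that holds C4.

As drawn, from left to right, this step is a 1,5-shift of an acyl group between the two oxygens of an enol ester of a 1,3-dicarbonyl compound.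

Which bonds to the acyl group change? The acyl group starts on O7 and ends on O6. O6-C4 forms and O7-C4 breaks, and these are the two bonds drawn as made and lost. C4 keeps its carbonyl oxygen and its fluorinated ring on both sides of the arrow.

What becomes of the chain that carries the acyl group? That chain runs O6, C5, C9, C8, O7, and every link in it changes. C5-C9 rises to a double bond, and C8-O7 rises to a double bond. O6-C5 drops to a single bond, and C9-C8 drops to a single bond. The double bonds of the chain therefore change places, and the ketone carbon of the product is C8.

What stays where it was? The ethyl group remains on C5, the methyl group remains on C8, and the hydrogen remains on C9. No carbon-carbon link is made or lost along the chain.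

How do the two ends of the step differ, then? The skeleton is the same on both sides, and the two ends of the chain exchange roles. In the reactant the ester oxygen stands on the carbon with the methyl group and the ketone carbon bears the ethyl group. In the product the ester oxygen stands on the carbon with the ethyl group and the ketone carbon bears the methyl group.

At B3LYP-D3(BJ)/def2-SVP in the gas phase: electronic energies, counted from the minimum at the reactant end of the path; a bond's progress is the share made of its change in Wiberg bond order between the path's two ends. 15.1 kcal/mol is the barrier, +0.5 kcal/mol the reaction energy. The saddle point in numbers: O6-C4 1.71 Å (bond order 0.50) and O7-C4 1.71 Å (bond order 0.51).

50%: so far, on the mean, the two forming and breaking bonds have come at the saddle point; over 73 steps of the class, computed alike, the median is 50%, and the middle eight tenths run from 49% to 51%: this step lies at that median. Of these steps the half with a reaction energy of +0.3 kcal/mol or under has its saddle points at a median of 50%, the other half at 51%: within a point of each other: in this class the two halves do not part; this step is of the half with the higher reaction energies. Beside two other classes computed alike, from the most downhill on, each with its median reaction energy and the median of how far the bonds have come at its saddle points: 67 steps of the kind an allylboration of an aldehyde: -36.4 kcal/mol, 38%; 142 steps of the kind a loss of carbon dioxide from a beta-lactone ([2+2] cycloreversion to an alkene): -14.7 kcal/mol, 59%; this step's own class, 73 steps: +0.3 kcal/mol, 50%. Eight of ten or more of the steps of this step's class keep within one point of its median; allow for as much on a next step of the class.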